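I start with what is drawn. The alkene is `C[C:5](C)=[CH:9]OC(F)(F)F`. Two methyl groups sit on C5. C9 carries one hydrogen and a trifluoromethoxy group, bound through its oxygen. The other molecule is `[N-:7]=[N+:8]=[O:2]`, a chain of three atoms. N7 stands at one end, N8 in the middle and O2 at the other end.

Now the fork. Each end of the chain must bond to one alkene carbon. That allows two pairings, and I write both down. One is the methyl-bearing carbon at oxygen path: `[N-:7]=[N+:8]=[O:2].C[C:5](C)=[CH:9]OC(F)(F)F>>C[C:5]1(C)[O:2][N:8]=[N:7][C@@H:9]1OC(F)(F)F`. Here O2-C5 forms and N7-C9 forms. The other is the methyl-bearing carbon at nitrogen path: `[N-:7]=[N+:8]=[O:2].C[C:5](C)=[CH:9]OC(F)(F)F>>C[C:5]1(C)[N:7]=[N:8][O:2][C@H:9]1OC(F)(F)F`. Here O2-C9 forms and N7-C5 forms.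

I check what the two drawings share. Nothing leaves. Every atom of both molecules ends up in one product. Each product has a ring of five atoms, with N8 between O2 and N7. C5-C9 drops to a single bond on either path. O2-N8 drops to a single bond on either path. The trifluoromethoxy group stays on C9, and the two methyl groups stay on C5. Only the orientation of the chain differs.

Which pairing should come with the lower barrier? The forecaster reasoned that N7 would be the nucleophilic end of the chain and that O2 would be the electrophilic end, which is probably mistaken: in nitrous oxide the oxygen is usually the nucleophilic end and the terminal nitrogen the electrophilic one. The forecaster thought that the oxygen on C9 and the two methyl groups on C5 would push electron density into the double bond. It argued that C5 would be the nucleophilic carbon. The forecaster expected that O2 would bond to C5 and that N7 would bond to C9. From the polarity it had assumed, it thought that the opposite pairing would be an electronic mismatch. The forecaster expected that the methyl-bearing carbon at oxygen path would have the lower barrier.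

For the energies, the level is ωB97M-V/def2-TZVP//B3LYP-D3(BJ)/def2-SVP in the gas phase, the energies are given in electronic energy and a barrier is counted from the separated molecules, unless something else is named. The blind forecast that the methyl-bearing carbon at oxygen path would have the lower barrier does not hold: the barrier in electronic energy above the separated molecules at ωB97M-V/def2-TZVP//B3LYP-D3(BJ)/def2-SVP in the gas phase on the methyl-bearing carbon at oxygen path, 31.2 kcal/mol, and that on the methyl-bearing carbon at nitrogen path, 30.9 kcal/mol, are about the same.

I put the gap on its own. The barrier in electronic energy above the separated molecules at ωB97M-V/def2-TZVP//B3LYP-D3(BJ)/def2-SVP in the gas phase of the methyl-bearing carbon at nitrogen path and that of the methyl-bearing carbon at oxygen path lie 0.3 kcal/mol apart, which counts as about the same. The methyl-bearing carbon at nitrogen path and the methyl-bearing carbon at oxygen path lie too close to name a winner.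

Next I go to the saddle points themselves. By bond order is meant the Wiberg bond order in the IAO basis, by charge the IAO charge, at B3LYP-D3(BJ)/def2-SVP. As for the place on the path, the transition state is early in both paths. I want one number for each path on how the two forming bonds stand to each other. The methyl-bearing carbon at oxygen path shows a synchronicity of 0.86 at the transition state of the methyl-bearing carbon at oxygen path. The methyl-bearing carbon at nitrogen path shows a synchronicity of 0.81 at the transition state of the methyl-bearing carbon at nitrogen path. The two paths are about the same in the mean share of their change in bond order that the two forming bonds have made, the charge on O2 and the charge on N7, all at the transition state.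

Now the two alkene carbons. Where O2 meets C5, the calculation has a charge of 0.09 e on C5 at the transition state of the methyl-bearing carbon at oxygen path and a charge of 0.03 e on C9. Where O2 meets C9, it has a charge of 0.09 e on C9 at the transition state of the methyl-bearing carbon at nitrogen path and a charge of 0.03 e on C5.

Then I walk on to the two rings, `CC1(C)ON=N[C@@H]1OC(F)(F)F` and `CC1(C)N=NO[C@H]1OC(F)(F)F`. The reaction energy in electronic energy between the separate, relaxed molecules of the two sides at ωB97M-V/def2-TZVP//B3LYP-D3(BJ)/def2-SVP in the gas phase on the methyl-bearing carbon at oxygen path, -12.1 kcal/mol, is higher than that on the methyl-bearing carbon at nitrogen path, -16.8 kcal/mol.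

Last, I go back to the two barriers once more. The barrier in electronic energy above the separated molecules at B3LYP-D3(BJ)/def2-SVP in the gas phase on the methyl-bearing carbon at oxygen path, 26.2 kcal/mol, and that on the methyl-bearing carbon at nitrogen path, 25.5 kcal/mol, are about the same.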